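The bonds to be made and broken stand in the reaction as drawn, `C[Si:9](C)(C)[N:7](c1ccncc1)[CH:3]=[O:8]>>C[Si:9](C)(C)[O:8]/[CH:3]=[N:7]/c1ccncc1`: Si9-O8 has to be made and Si9-N7 has to be broken. The step drawn here, read from left to right, is a 1,3-shift of a silyl group from nitrogen to oxygen.

What is the reactant? It is a neutral formamide whose nitrogen, N7, carries no hydrogen. N7 bears a trimethylsilyl group through Si9, a formyl group through C3, and a pyridine ring. That ring has six members, five carbons and one nitrogen, and it is joined to N7 through the carbon opposite the ring nitrogen. C3 bears one hydrogen and is double-bonded to O8, which has no other partner.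

What does the silicon keep, and what does it exchange? Si9 carries three methyl groups on both sides of the arrow. Its fourth bond is the one that changes partner: N7 on the left, O8 on the right. N7 and O8 are both bonded to C3, so C3 stands between the old attachment point and the new one.

What becomes of the two bonds at C3? Neither breaks. N7-C3 rises to a double bond, and C3-O8 drops to a single bond. C3 keeps its hydrogen.

What is new in the product? It is an isomer of the reactant, a silyl imidate of formic acid. O8 now bears Si9 and C3, while N7 bears the pyridine ring and a double bond to C3. As drawn, O8 and the ring lie on opposite sides of that double bond.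

On geometries from B3LYP-D3(BJ)/def2-SVP throughout: electronic energies in the gas phase, with barriers from the reactant at its lowest located minimum. The barrier of this step: 18.4 kcal/mol at B3LYP/def2-SVP; 19.6 kcal/mol at B3LYP-D3(BJ)/def2-SVP; the move, +1.2 kcal/mol. Among the 137 steps of its class computed alike the median move is +1.0 kcal/mol; between +0.6 kcal/mol and +1.5 kcal/mol lie eight of ten: this step lies inside that span. For a next step of this class computed alike: add the class's median to the barrier at B3LYP/def2-SVP and allow for 0.5 kcal/mol: in eight of ten or more of these steps the sum lay that near the barrier at B3LYP-D3(BJ)/def2-SVP. For this step the sum is 19.4 kcal/mol and the barrier at B3LYP-D3(BJ)/def2-SVP 19.6 kcal/mol: 0.2 kcal/mol apart, within the allowance; taken as it is, the barrier at B3LYP/def2-SVP misses that at B3LYP-D3(BJ)/def2-SVP by 1.2 kcal/mol; this step is itself among the 137 steps counted.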